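The drawn structures come first, since everything else has to be read from them: `C1CN2C(=O)C(C(=O)[N:1]2[CH2:2]CO1)c1c(C2CC2)cc(cc1C)C.[N:8]1(C(=O)c2c(C1=O)cccc2)[O:7]>>[N:1]12N(C([C@@H](c3c(C)cc(cc3C3CC3)C)C2=O)=O)CCOC[CH:2]1.c1c2c(ccc1)C([N:8](C2=O)[OH:7])=O`

On the left stand the substrate and the phthalimide oxyl. The substrate holds a seven-membered ring with an ether oxygen and two bonded nitrogens. In that ring, C2 is a methylene carbon bonded to N1, and H2 is one of its two hydrogens. In the phthalimide oxyl, O7 is bonded to N8 and carries the unpaired electron. On the right, the former H2 is bonded to O7 and C2 carries the unpaired electron.

As drawn, the step is a hydrogen atom transfer to the phthalimide N-oxyl radical.

What has to be known about such a step? Its height, and where H2 stands at the top of the climb. The forecaster was shown the drawings, the changing bonds, the method and the questions, but no number. The forecaster reasoned that the lone pair on N1 would stabilise a radical at C2. It expected that help to be only partial, because the same lone pair should also spread into the neighbouring carbonyl group. The forecaster judged H2-O7 to be somewhat weaker than C2-H2, and it expected a mildly uphill step. It reasoned that the electrophilic oxyl radical should gain from polar charge transfer out of the carbon-hydrogen site, and that this would bring the barrier down. It thought that a loss of zero-point energy would lower the barrier, while a tighter transition state would raise its free energy a little. The forecaster inferred a slightly late transition state from the uphill step. It expected H2 to lie a little closer to O7 than to C2.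

Each of those claims needs a number behind it. For all the energies that come next, counting starts at the complex of the two partners, in gas-phase free energy (298 K, 1 atm, low modes treated after Grimme). The energies and structures rest on a neural network potential named OrbMol v2. The potential imitates ωB97M-V/def2-TZVPD. A small network trained on like steps at the potential's target DFT level corrected the electronic energies.

How high is the climb, then? The calculation yields an 18.3 kcal/mol barrier. The blind forecast of 14.0 kcal/mol for the barrier ended up 4.3 kcal/mol too low. Just one starting arrangement and conformer of the partners was followed.

What separates the two sides of the step? Here the answer is an energy of reaction of 5.1 kcal/mol from the first minimum to the last, the products lying together as one complex.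

Do the bonds beside the transferred hydrogen take part in the change? The oxyl side can be checked on its nitrogen-oxygen bond, with N8-O7 at 1.25 Å at the path's start, N8-O7 measuring 1.33 Å at the transition state and N8-O7 measuring 1.36 Å at the product end of the path. The substrate side can be checked on its ring bond, with N1-C2 at 1.46 Å at the path's start, N1-C2 measuring 1.40 Å in the transition structure and N1-C2 measuring 1.37 Å at the product end of the path.

What remains is the position of H2 itself, and that takes one bond at a time. The breaking bond on the carbon side shows C2-H2 measuring 1.09 Å at the reactant end and C2-H2 measuring 1.30 Å at the saddle. The guess of 1.31 Å for C2-H2 proved 0.01 Å too long. The new bond on the oxygen side shows H2-O7 at 0.98 Å at the product end of the path and H2-O7 measuring 1.24 Å at the transition state. The forecast of 1.23 Å for H2-O7 turned out 0.01 Å too short. A hydrogen bond that is not drawn joins the former H2 to a bridging oxygen at the end. The thermal terms come from the potential without the correction.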